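`[BH3-:4][NH3+:8].C1CC([C:9](C2CC2)=[O:5])C1`

Let us look at what stands on the reacting atoms. C9 carries a three-membered ring and a four-membered ring, with O5 doubly bonded to it, and on the other partner B4 holds H4 while N8 holds H8. The whole step on the board is `[BH3-:4][NH3+:8].C1CC([C:9](C2CC2)=[O:5])C1>>[BH2:4][NH2:8].C1CC([C@@H:9](C2CC2)[OH:5])C1`. The step drawn here, read from left to right, is a transfer of two hydrogens from an amine borane to a carbonyl group. Two bonds form, H8-O5 and H4-C9, and two break, H8-N8 and B4-H4. C9-O5 drops to a single bond.

From the structures alone, the cost should lie in stretching B4-H4 and H8-N8 and in pyramidalizing C9. The forecaster reasoned that the forming bonds and the boron-nitrogen bond would repay part of that cost. The forecaster argued that a carbonyl between two alkyl groups would accept hydride less willingly than an aldehyde. It reasoned that the cyclopropyl group would donate through its bent bonds and make C9 less willing still. The cyclobutyl group near the approaching boron should raise the transition state a little. The forecaster judged the change at the boron-nitrogen partner to be close to thermoneutral. It expected the two hydrogens going onto the carbonyl to be clearly favourable. The cyclopropyl group should trim that gain a little. The alcohol should recover a little from its two flanking rings.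

Now we fix our convention: the level is ωB97M-V/def2-TZVP//B3LYP-D3(BJ)/def2-SVP in the gas phase and the energies are given in electronic energy, unless something else is named; a barrier is counted from the separated molecules. For the saddle point, the calculation finds a 6.8 kcal/mol barrier in electronic energy above the separated molecules at ωB97M-V/def2-TZVP//B3LYP-D3(BJ)/def2-SVP in the gas phase. The blind forecast of 27.0 kcal/mol for the barrier in electronic energy above the separated molecules at ωB97M-V/def2-TZVP//B3LYP-D3(BJ)/def2-SVP in the gas phase came out 20.2 kcal/mol too high.

Let us walk through the kinds of energy. Zero-point energy brings us to a 5.9 kcal/mol barrier in electronic energy with zero-point energy above the separated molecules at ωB97M-V/def2-TZVP//B3LYP-D3(BJ)/def2-SVP in the gas phase. Enthalpy comes in as a 4.8 kcal/mol barrier in enthalpy above the separated molecules at ωB97M-V/def2-TZVP//B3LYP-D3(BJ)/def2-SVP in the gas phase. The free energy entry on the board is a 17.9 kcal/mol barrier in free energy (harmonic, 1 atm) above the separated molecules at ωB97M-V/def2-TZVP//B3LYP-D3(BJ)/def2-SVP in the gas phase.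

The treatment of low modes after Grimme gives each vibration an entropy between that of a harmonic oscillator and that of a free rotor, closer to the rotor the softer the vibration, while zero-point energy and enthalpy stay harmonic. With that treatment we write an 18.0 kcal/mol barrier in free energy (low modes after Grimme, 1 atm) above the separated molecules at ωB97M-V/def2-TZVP//B3LYP-D3(BJ)/def2-SVP in the gas phase. Changing the standard state, we reach a 16.0 kcal/mol barrier in free energy (harmonic, 1 M) above the separated molecules at ωB97M-V/def2-TZVP//B3LYP-D3(BJ)/def2-SVP in the gas phase. The same change under the Grimme treatment leaves us with a 16.1 kcal/mol barrier in free energy (low modes after Grimme, 1 M) above the separated molecules at ωB97M-V/def2-TZVP//B3LYP-D3(BJ)/def2-SVP in the gas phase.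

Now we ask where the count starts. Starting from the complex, the calculation has a 17.9 kcal/mol barrier in electronic energy above the complex of the two partners at ωB97M-V/def2-TZVP//B3LYP-D3(BJ)/def2-SVP in the gas phase. From that same zero we also note a 17.5 kcal/mol barrier in free energy (low modes after Grimme, 1 atm) above the complex of the two partners at ωB97M-V/def2-TZVP//B3LYP-D3(BJ)/def2-SVP in the gas phase.

Now for where the step leads: the blind forecast of -21.0 kcal/mol for the reaction energy in electronic energy between the separate, relaxed molecules of the two sides at ωB97M-V/def2-TZVP//B3LYP-D3(BJ)/def2-SVP in the gas phase came out 4.6 kcal/mol too low. The separated species show a reaction energy in electronic energy between the separate, relaxed molecules of the two sides at ωB97M-V/def2-TZVP//B3LYP-D3(BJ)/def2-SVP in the gas phase that comes to -16.4 kcal/mol. The path itself has a reaction energy in electronic energy between the minima at the two ends of the path at ωB97M-V/def2-TZVP//B3LYP-D3(BJ)/def2-SVP in the gas phase that comes to -9.3 kcal/mol. We close with a reaction energy in electronic energy between the minima at the two ends of the path at B3LYP-D3(BJ)/def2-SVP in the gas phase that comes to -7.3 kcal/mol.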